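The bonds that have to be made and broken stand in the labelled reaction `C[S@@:6](=[O:2])[C@:1](C)(C=O)[CH3:5]>>C[S:6][OH:2].C[C:1](C=O)=[CH2:5]`. The step drawn here, read from left to right, is a sulfoxide syn elimination. One bond forms, H5-O2, and two bonds break, H5-C5 and C1-S6; in the same step C5-C1 rises to a double bond and S6-O2 drops to a single bond. The reactant is a single molecule, a sulfoxide with a stereocentre drawn at sulfur. Its sulfur atom, S6, carries three groups as drawn: a methyl group, the oxygen O2 and the carbon C1. Carbon C1 has no hydrogen. Besides S6 it bears three carbon groups: an unlabelled methyl group, an aldehyde group and the methyl carbon C5. The two methyl groups on C1 have the same constitution, and the labels single out one of them as the reacting group, with H5 as one of the three hydrogens on C5. The reacting atoms are linked in one row as drawn: O2 to S6, S6 to C1, C1 to C5 and C5 to H5. The hydrogen H5 therefore passes from a carbon to an oxygen of the same molecule, and the molecule comes apart into two. The transition state of this step has the aldehyde carbonyl group s-cis to the forming C5-C1 double bond. In methanesulfenic acid, O2 now bears the former H5, and S6 keeps its methyl group. In methacrolein, C5 is a methylene end, and C1 bears the aldehyde group and the remaining methyl group.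

Geometries from B3LYP-D3(BJ)/def2-SVP; on them electronic energies in the gas phase, barriers from the reactant at its lowest located minimum. 15.5 kcal/mol at B3LYP-D3(BJ)/def2-SVP, 22.3 kcal/mol at B3LYP-D3(BJ)/def2-TZVP: this step's barrier moves by +6.8 kcal/mol between the two. That move has a median of +6.5 kcal/mol in its class (60 steps computed alike) and runs from +5.7 kcal/mol to +7.4 kcal/mol in eight of ten: this step lies inside that span. The barrier at B3LYP-D3(BJ)/def2-SVP with the class's median added came within 0.9 kcal/mol of the barrier at B3LYP-D3(BJ)/def2-TZVP in eight of ten or more of these steps: allow for as much on a next step of the class. This step's own sum, 22.0 kcal/mol, misses its barrier at B3LYP-D3(BJ)/def2-TZVP by 0.3 kcal/mol: within the allowance; with nothing added the two barriers lie 6.8 kcal/mol apart; this step is one of the 60 steps counted. B3LYP-D3(BJ)/def2-TZVP puts this step's barrier too low: on the same geometries ωB97M-V/def2-TZVP gives 31.1 kcal/mol.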